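Which bonds have to be made and broken in `c1ccc([C:7]2=[CH:3][C:9](=[O:1])[C:8](=[O:5])[O:10]2)cc1>>c1ccc([C:7]([CH:3]=[C:9]=[O:1])=[O:10])cc1.[C-:8]#[O+:5]`, and how high is its barrier? As drawn, from left to right, this step is a loss of carbon monoxide from a furan-2,3-dione to an alpha-oxoketene. O10-C8 and C8-C9 are the two bonds that have to break, and no bond forms between atoms that were apart: every bond drawn in the products joins two atoms already joined in the reactant. The reactant holds a five-membered ring of C7, C3, C9, C8 and O10, with O10 as the ring oxygen. C7 carries the phenyl group and is double-bonded to C3, which carries a hydrogen. C9 and C8 are neighbouring carbonyl carbons, C9 bearing O1 and C8 bearing O5. C8 stands between C9 and O10, so both bonds that break end at C8, and that atom leaves the ring with O5 alone. It departs as carbon monoxide: C8-O5 rises to a triple bond, with a formal negative charge on C8 and a formal positive charge on O5. In the open-chain product, O10, the ring oxygen between C7 and C8 in the reactant, is a terminal carbonyl oxygen on C7, as O10-C7 rises to a double bond. C3-C7 drops to a single bond and C9-C3 rises to a double bond, which makes C9 the central carbon of the ketene unit, double-bonded to both C3 and O1. The phenyl group stays on C7 and the hydrogen stays on C3. Both barriers are electronic energies in the gas phase, counted from the reactant at its lowest located minimum, on geometries from B3LYP-D3(BJ)/def2-SVP. This step's barrier is 28.8 kcal/mol at B3LYP/def2-SVP and 28.5 kcal/mol at B3LYP-D3(BJ)/def2-SVP: it moves by -0.3 kcal/mol. The class's own record, 219 steps computed alike: a median move of -0.5 kcal/mol, eight of ten from -1.0 kcal/mol to -0.2 kcal/mol: this step lies inside that span. Between B3LYP/def2-SVP and B3LYP-D3(BJ)/def2-SVP the class's median move is small, -0.5 kcal/mol: on a next step of this class computed alike it is the allowance that counts: 0.5 kcal/mol around the barrier at B3LYP/def2-SVP with the median added, as in eight of ten or more of these steps. This step's own sum, 28.3 kcal/mol, misses its barrier at B3LYP-D3(BJ)/def2-SVP by 0.2 kcal/mol: within the allowance.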